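Which bonds form and which break in the step `C[S@@:4](=[O:6])[C:3](C)(Cc1cccnc1)[CH3:5]>>C[S:4][OH:6].C[C:3](Cc1cccnc1)=[CH2:5]`, and what stands on each side of it? As drawn, from left to right, this step is a sulfoxide syn elimination.

C3 carries S4, the methyl carbon C5, a second methyl group and a methylene group leading to a pyridine ring, so no hydrogen sits on C3. S4 carries C3, O6 and a methyl group. H5 is one of the three hydrogens on C5. The reactant is a single molecule, a sulfoxide whose pyridine ring is joined through the ring carbon two bonds from the nitrogen. Sulfur is the one stereocentre drawn on the reactant side, and the product side shows none. The product side holds two molecules. One is methanesulfenic acid `C[S:4][OH:6]`, in which S4 is bonded to O6 and O6 to the former H5. The other is the alkene `[CH2:5]=[C:3](C)Cc1cccnc1`, with C5 as its methylene end. Two bonds break: C3-S4, which separates the sulfur fragment from the carbon skeleton, and H5-C5. One bond forms: H5-O6, which joins the hydrogen from C5 to the oxygen on sulfur. C5-C3 rises to a double bond. The sulfur-oxygen bond is drawn double on the reactant side and single on the product side.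

Geometries, harmonic frequencies and energies are all computed at B3LYP-D3(BJ)/def2-SVP in the gas phase; the class is one in which one molecule becomes two; both reaction energies are taken between the separate, relaxed molecules of the two sides, the reactant side's energy being taken off the product side's. The electronic reaction energy of this step, 13.7 kcal/mol, becomes 11.1 kcal/mol with zero-point energy: the correction amounts to -2.6 kcal/mol. Every vibration keeps some energy even at absolute zero, its zero-point energy, and the correction is the change of that energy; two molecules made from one have fewer vibrations together than the one had. Over 8,900 computed steps of every class in which one molecule becomes two (up to 27 non-hydrogen atoms), the corrections have -3.7 kcal/mol as their median, and four in five of them lie from -5.0 kcal/mol to -2.4 kcal/mol; for any such step of a class not counted here the rule by the count of molecules says: take 3.7 kcal/mol off its electronic reaction energy; margin 1.3 kcal/mol. Narrowed to this class (127 counted steps) the median correction is -2.9 kcal/mol and four in five fall between -3.2 kcal/mol and -2.5 kcal/mol; the step told here stands inside that range. The reaction energy with zero-point energy of a further step of this class is estimated as its electronic reaction energy less 2.9 kcal/mol, the margin being 0.4 kcal/mol (how far that range reaches from its median: at least four in five of the counted steps stay within that margin); the margins told here describe the correction's spread, not the reaction energy's accuracy. For this step the estimate by the count of molecules is 10.0 kcal/mol, the computed value 11.1 kcal/mol: 1.1 kcal/mol away, inside the count's margin of 1.3 kcal/mol. Worked with the class's median, 13.7 kcal/mol less 2.9 kcal/mol comes to 10.8 kcal/mol, which lies 0.3 kcal/mol from the computed 11.1 kcal/mol, inside the class's margin of 0.4 kcal/mol; the nearer estimate is the class's.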